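On the board we write the reaction as drawn: `CC[C:8](C(=O)OC)=[N+:9]=[N-:4].OC[C:1]#[CH:3]>>CC[C@@:8]1(C(=O)OC)[N:9]=[N:4][CH:3]=[C:1]1CO`. As drawn, from left to right, this step is a 1,3-dipolar cycloaddition of a diazo compound to an alkyne. Partner A is `CC[C:8](=[N+:9]=[N-:4])C(=O)OC`, which bears N4, C8 and N9, and partner B is `[CH:3]#[C:1]CO`, which bears C1 and C3.

Seeing these structures, the forecaster thought that the barrier would be set by the conjugation lost in the dipole and by the bending of the alkyne toward its product shape.

Let us label what the drawing gives us. C8 carries the ethyl group and the ester group, C1 carries the hydroxymethyl group, and C3 carries a hydrogen. Two bonds form, C8-C1 and N4-C3, and the product is drawn as a five-membered ring holding C8, N9, N4, C3 and C1. C8-N9 drops to a single bond. In the product C8 is a ring carbon with the ethyl group, the ester group, N9 and C1 around it, N9 and N4 are joined by a double bond, and C3 and C1 are joined by a double bond too.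

The forecaster reasoned that the ester group on C8 would stabilize the dipole in its resting state. It reasoned that the s-trans arrangement of the ester carbonyl would be the less comfortable conformer of the dipole, and that this should push the barrier upward. It expected the ethyl group and the pairing of C8 with the substituted C1 to push the same way.

For the two new bonds the forecaster reasoned that the nucleophilic carbon of the diazo compound would engage the alkyne first. It expected C8-C1 to be the more advanced bond, and N4-C3 was expected to lag. The forecaster pictured an alkyne already bent and a dipole partly pyramidalized, with both bonds still some way from their final lengths. It concluded that the transition state would lie in the central region.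

Now we open the calculation and go to the saddle point, beginning with the contact at C8. The optimised structure has C8-C1 measuring 2.28 Å at the transition state. The forecast of 2.25 Å for C8-C1 is 0.03 Å shorter than the calculated value and counts as a hit. The closed ring has C8-C1 measuring 1.51 Å at the product end of the path.

Moving to the nitrogen end, the same saddle point has N4-C3 measuring 2.18 Å at the transition state. The forecast of 2.50 Å for N4-C3 is 0.32 Å longer than the calculated value. In the closed ring we find N4-C3 measuring 1.42 Å at the product end of the path.

We stand back from the two contacts and ask what kind of path connects the ends. The path runs in one stage. Bond orders are Wiberg bond orders in the IAO basis and charges are IAO charges, at B3LYP-D3(BJ)/def2-SVP. The two new bonds appear at the saddle point as C8-C1 with a bond order of 0.28 at the transition state and N4-C3 with a bond order of 0.32. Among the bonds inherited from the two partners we find C8-N9 with a bond order of 1.23, N9-N4 with a bond order of 2.28 and C1-C3 with a bond order of 2.51. On average the two forming bonds stand at 29% of their change in bond order, with a synchronicity of 0.99 at the transition state. The forecast that C8-C1 would lead and N4-C3 would lag is not borne out, as the two bonds are about equally advanced. The blind forecast that the transition state would be central does not hold: the saddle point is early.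

What about the flow of charge between the two molecules? Partner A has given up 0.07 e of charge at the transition state, and partner B has taken up 0.07 e of charge at the transition state. On a single atom we set the two points side by side: C8 with a charge of -0.11 e at the reactant end of the path, then C8 with a charge of -0.02 e at the transition state.

The frontier orbitals come next on the board. The gap from the HOMO of partner A to the LUMO of partner B at B3LYP-D3(BJ)/def2-SVP, 6.8 eV, is larger than the gap from the HOMO of partner B to the LUMO of partner A at B3LYP-D3(BJ)/def2-SVP, 5.7 eV.

Before we write any energy we fix the terms. Here the level is ωB97M-V/def2-TZVP//B3LYP-D3(BJ)/def2-SVP in the gas phase, energies are told in free energy (low modes after Grimme, 1 atm) and a barrier is measured from the complex of the two partners, save where something else is named.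

Now we split the cost at the saddle point into the two partners and what passes between them. The electronic distortion energy of partner B at B3LYP-D3(BJ)/def2-SVP in the gas phase, 10.3 kcal/mol, is smaller than that of partner A, 20.1 kcal/mol. Against this cost stands an electronic interaction energy of -17.9 kcal/mol between the two distorted partners at the transition state at B3LYP-D3(BJ)/def2-SVP in the gas phase.

What does the whole step deliver? Its balance is a -39.3 kcal/mol reaction energy between the minima at the two ends of the path, in free energy (low modes after Grimme, 1 atm) at ωB97M-V/def2-TZVP//B3LYP-D3(BJ)/def2-SVP in the gas phase.

And how high is the climb to the saddle point? Keeping the structures of the saddle point and of the minima on both sides as B3LYP-D3(BJ)/def2-SVP gave them, the barrier in free energy (low modes after Grimme, 1 atm) above the complex of the two partners in the gas phase is 22.5 kcal/mol at B3LYP-D3(BJ)/def2-SVP, 20.4 kcal/mol at B3LYP-D3(BJ)/6-31G(d), 22.4 kcal/mol at B3LYP-D3(BJ)/def2-TZVP, 24.7 kcal/mol at M06-2X/def2-TZVP and 23.1 kcal/mol at ωB97M-V/def2-TZVP. The blind forecast of 27.0 kcal/mol for the barrier in free energy (low modes after Grimme, 1 atm) above the complex of the two partners at ωB97M-V/def2-TZVP//B3LYP-D3(BJ)/def2-SVP in the gas phase lies 3.9 kcal/mol over the calculated value.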